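`C[C:6](=[O:3])[CH-:1][N+:4]#[C:8]C(F)(F)F>>C[c:6]1[o:3][c:8](C(F)(F)F)[n:4][cH:1]1`

`CC(C)(C)[C:8]#[N+:4][CH-:1][C:6](C)=[O:3]>>CC(C)(C)[c:8]1[o:3][c:6](C)[cH:1][n:4]1`

The two reactions drawn here belong to one class: read from left to right, each is a ring closure of a C-acyl nitrile ylide to an oxazole.

The reacting frame is the same in the trifluoromethyl member and in the tert-butyl member. Each reactant is a nitrile ylide: C8 is triple-bonded to N4, N4 bears a formal positive charge, and N4 is joined to C1, a carbon with one hydrogen and a formal negative charge. C1 carries an acetyl group, whose carbonyl carbon is C6 and whose carbonyl oxygen is O3; C6 also bears a methyl group. The one bond drawn as new is C8-O3, which joins the carbonyl oxygen to the far end of the nitrile unit, and no bond breaks. In the same step C6-O3 drops to a single bond, C1-C6 rises to a double bond, and C8-N4 is redrawn from a triple bond to a double bond within the ring. The atoms O3, C8, N4, C1 and C6 make up the ring of the product. The one group that is changed is the substituent on C8: a trifluoromethyl group in the trifluoromethyl member, a tert-butyl group in the tert-butyl member. It stands directly on an atom that gains a bond. Each product is a neutral oxazole, a five-membered ring, with the methyl group on one ring carbon and the varied group on another.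

The geometries come from the gas phase for both media; every barrier below is an electronic energy at B3LYP-D3(BJ)/def2-SVP; the zero of both barriers is the reactant at its lowest located minimum; which barrier is the lower is said only for gaps over 1.0 kcal/mol.

In the gas phase, the trifluoromethyl member has a barrier of 4.0 kcal/mol and the tert-butyl member one of 1.4 kcal/mol: the two lie 2.6 kcal/mol apart, and the tert-butyl member has the lower barrier.

The trifluoromethyl member's barrier stands at 4.7 kcal/mol and the tert-butyl member's at 2.4 kcal/mol in a conductor-like polarizable continuum model of acetonitrile; the gap is 2.3 kcal/mol, and the lower barrier is the tert-butyl member's.

The change from the gas phase to the conductor-like model of acetonitrile moves the trifluoromethyl member's barrier by +0.7 kcal/mol and the tert-butyl member's by +1.0 kcal/mol; taken as the tert-butyl member's barrier less the trifluoromethyl member's, the gap is -2.6 kcal/mol in the gas phase and -2.3 kcal/mol in the conductor-like model of acetonitrile, a move of 0.3 kcal/mol.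

With 39 pairs of 40 reactions of this class counted, barriers move by 1.4 kcal/mol in the median, gaps by 0.5 kcal/mol, each taken without its sign; in eight of ten pairs the gap moves by 1.1 kcal/mol at most; counted over the 22 pairs whose gap is called in the gas phase: the same order in the conductor-like model of acetonitrile in 14, the other order in none, too close to call in 8; the count takes in this pair too.

Should a further pair of this class come up, the estimate of the gap in the conductor-like model of acetonitrile is the gap in the gas phase, to within 1.1 kcal/mol in eight cases of ten; the barriers themselves move at least twice as far: 1.4 kcal/mol in the median against 0.5 kcal/mol; how true the continuum model is lies outside these numbers.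

For this pair the gap's move is 0.3 kcal/mol: within the 1.1 kcal/mol that covers eight cases of ten; the pair's order holds: the tert-butyl member has the lower barrier in the gas phase and in the conductor-like model of acetonitrile.

How often such an estimate holds was counted on some computed cases of the class; for further cases it may hold less often.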